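`ON=C1C[O:3][CH2:6]1`

Start with what has to happen to the bonds. C6-H6a breaks, C6-H6b breaks, and H6a-H6b forms. Both hydrogens sit on the same carbon, C6, a ring methylene of `ON=C1C[O:3][CH2:6]1`. The ring as drawn has four members: one oxygen, O3, the two methylene carbons beside it, and the carbon that carries the oxime group. On the product side stand `[H][H]` and `O/N=C1/C[O+:3]=[C-:6]1`. The drawn product keeps the four-membered ring, writes a positive formal charge on O3 and a negative one on C6, and shows that O3-C6 rises to a double bond.

That is all the drawing tells. A sceptic needs more. Where along the path does the transition state lie? How long are the three bonds to hydrogen there, and what are their bond orders? How do the carbon-hydrogen bond to H6a and the new hydrogen-hydrogen bond stand against each other at the top? Does the path run through one stage or several? And how high is the climb?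

Two conventions have to be fixed, or the numbers mean nothing. As to bonding, bond orders are Wiberg bond orders in the IAO basis and charges are IAO charges. As to energy, unless something else is named, an energy here is an electronic energy at B3LYP-D3(BJ)/def2-SVP in the gas phase, and a barrier is counted from the minimum at the reactant end of the path.

Now to the place of the top. The atoms to watch are C6, H6a and H6b, which form a three-membered ring at the saddle point, with O3 outside that ring. In the calculation, the transition state comes at 46% of the stretch of the path in which the bonds change. What do the three bonds look like at that place? There, 46% into the stretch of the path in which the bonds change, the electronic energy at B3LYP-D3(BJ)/def2-SVP in the gas phase stands at 87.2 kcal/mol above the minimum at the reactant end of the path; H6a-H6b is 0.93 Å long (bond order 0.43), C6-H6a is 1.30 Å long (0.52), C6-H6b is 1.91 Å long (0.40). How is this position to be called? Judged by how far the bond changes have come, the transition state is central. How do the bond to H6a and the new bond compare? The computed bond orders say that at the transition state, C6-H6a and H6a-H6b are about equally far along.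

Next the shape of the whole route, which one point alone cannot tell. By the computed profile, the path has a single stage.

What is left to look at is the product end, where the hydrogen molecule is leaving the ring carbon. The things to read there are the length of H6a-H6b, the two distances from C6 to the hydrogens, and the energy that remains. Close to the end, 97% into the stretch of the path in which the bonds change, the electronic energy at B3LYP-D3(BJ)/def2-SVP in the gas phase stands at 79.8 kcal/mol above the minimum at the reactant end of the path; H6a-H6b is 0.78 Å long (bond order 0.92), C6-H6a is 2.01 Å long (0.08), C6-H6b is 2.65 Å long (0.06).

The last question is the height itself, and whether a second treatment of the energy on the same geometry gives another number. The path's own top corresponds to an 87.2 kcal/mol barrier in electronic energy above the minimum at the reactant end of the path at B3LYP-D3(BJ)/def2-SVP in the gas phase. Beside it the second evaluation places a 92.2 kcal/mol barrier in electronic energy above the minimum at the reactant end of the path at ωB97M-V/def2-TZVP//B3LYP-D3(BJ)/def2-SVP in the gas phase.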